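`F/[CH:1]=[CH:9]/[CH:6]=[CH2:5].c1cncc(C[CH:2]=[O:8])c1`

How far does the barrier of this one step differ from one level of theory to the next?

Begin with the ring of atoms in which the bonds change: at the saddle point the reacting atoms C1, C9, C6, C5, O8 and C2 form a ring of six atoms, and you can find each of them in the reaction as drawn, `F/[CH:1]=[CH:9]/[CH:6]=[CH2:5].c1cncc(C[CH:2]=[O:8])c1>>F[C@H:1]1[CH:9]=[CH:6][CH2:5][O:8][C@@H:2]1Cc1cccnc1`. As drawn, from left to right, this step is a hetero-Diels-Alder reaction of a diene with a heterodienophile.

Go through the structures slowly. The chain C1, C9, C6, C5 carries the fluorine on C1 and ends in a methylene end at C5. The partner holds a carbon-oxygen double bond, C2-O8, and C2 bears a methylene group joined to a pyridine ring. Two bonds form: C1-C2 closes between the carbon with the fluorine and the carbonyl carbon, and C5-O8 closes between the other end of the chain and the oxygen. C2-O8 drops to a single bond. C1-C9 and C6-C5 each drop to a single bond, and C9-C6 rises to a double bond. The saddle point has the exo shape.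

This saddle point and the minima on both sides were optimised at B3LYP-D3(BJ)/def2-SVP in the gas phase, and every other level here is a single point on those geometries. Two questions are open. What does going to each other level do to the barrier? And what does the barrier come to at each of them? We take them in that order. What follows is electronic energy at B3LYP-D3(BJ)/def2-SVP in the gas phase, with each barrier counted from the separated molecules, wherever nothing else is named.

Start with the level that shares its basis set with the geometry's own level. With B3LYP-D3(BJ)/def2-SVP as the reference, B3LYP/def2-SVP//B3LYP-D3(BJ)/def2-SVP gives a barrier, counted from the separated molecules, that is 9.2 kcal/mol higher, in electronic energy in the gas phase. Next take the same functional on another basis set. With B3LYP-D3(BJ)/def2-SVP as the reference, B3LYP-D3(BJ)/6-31G(d)//B3LYP-D3(BJ)/def2-SVP gives a barrier, counted from the separated molecules, that is 1.1 kcal/mol lower, in electronic energy in the gas phase. The remaining two levels each bring another functional and another basis set. With B3LYP-D3(BJ)/def2-SVP as the reference, M06-2X/def2-TZVP//B3LYP-D3(BJ)/def2-SVP gives a barrier, counted from the separated molecules, that is 6.2 kcal/mol higher, in electronic energy in the gas phase. With B3LYP-D3(BJ)/def2-SVP as the reference, ωB97X-D/def2-TZVP//B3LYP-D3(BJ)/def2-SVP gives a barrier, counted from the separated molecules, that is 7.8 kcal/mol higher, in electronic energy in the gas phase.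

Now the barriers themselves, in the same order, with the geometry's own level at the head. Level after level on the same structures (the saddle point and the minima on both sides, from B3LYP-D3(BJ)/def2-SVP), the barrier in electronic energy above the separated molecules in the gas phase reads 18.4 kcal/mol at B3LYP-D3(BJ)/def2-SVP, 27.6 kcal/mol at B3LYP/def2-SVP, 17.3 kcal/mol at B3LYP-D3(BJ)/6-31G(d), 24.6 kcal/mol at M06-2X/def2-TZVP and 26.2 kcal/mol at ωB97X-D/def2-TZVP.

The other end of the path is the product ring, so ask the same of the whole step. For the geometry's own level, the calculation gives a -28.4 kcal/mol reaction energy in electronic energy between the separate, relaxed molecules of the two sides at B3LYP-D3(BJ)/def2-SVP in the gas phase. Beside it stands a -21.3 kcal/mol reaction energy in electronic energy between the separate, relaxed molecules of the two sides at B3LYP/def2-SVP//B3LYP-D3(BJ)/def2-SVP in the gas phase. The basis-set change brings a -28.8 kcal/mol reaction energy in electronic energy between the separate, relaxed molecules of the two sides at B3LYP-D3(BJ)/6-31G(d)//B3LYP-D3(BJ)/def2-SVP in the gas phase. The remaining two levels give a -29.9 kcal/mol reaction energy in electronic energy between the separate, relaxed molecules of the two sides at M06-2X/def2-TZVP//B3LYP-D3(BJ)/def2-SVP in the gas phase and a -27.5 kcal/mol reaction energy in electronic energy between the separate, relaxed molecules of the two sides at ωB97X-D/def2-TZVP//B3LYP-D3(BJ)/def2-SVP in the gas phase.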